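`CO[C:7]([CH-:1][N+:10](C)=[CH2:4])=[C:8](C)[CH3:6]`

You have to break H6-C6 and make H6-C4 in this step: `CO[C:7]([CH-:1][N+:10](C)=[CH2:4])=[C:8](C)[CH3:6]>>CO/[C:7](=[CH:1]/[N:10](C)[CH3:4])[C:8](C)=[CH2:6]`. The step drawn here, read from left to right, is a [1,6] shift of hydrogen from a methyl group, cis to the dipole on the far carbon of the vinyl group, to the methylene end of a vinyl azomethine ylide, giving an N-methyl-1-aminodiene. What do you have on the left? The reactant carries a positive charge on N10 and a negative charge on C1. N10 bears a methyl group, a single bond to C1 and a double bond to the methylene carbon C4. C1 bears one hydrogen and a single bond to C7. C7 bears a methoxy group and a double bond to C8. C8 bears two methyl groups, and one of them is C6, the carbon that holds H6 and two further hydrogens. Which other bonds change as drawn? N10-C4 drops to a single bond, C7-C1 rises to a double bond, C8-C7 drops to a single bond, and C6-C8 rises to a double bond. And what is new on the right? C4 is now a methyl group on N10, C6 is now a methylene end on C8, and N10 and C1 now bear zero formal charge. Barriers from the reactant at its lowest located minimum, in electronic energy, in the gas phase, on geometries optimised at B3LYP-D3(BJ)/def2-SVP. Between B3LYP/def2-SVP and B3LYP-D3(BJ)/def2-SVP this step's barrier moves by -0.7 kcal/mol: from 8.5 kcal/mol to 7.8 kcal/mol. The moves of 127 steps computed alike in its class have the median -1.5 kcal/mol; the middle eight tenths reach from -2.2 kcal/mol to -0.2 kcal/mol: this step lies inside that span. The class's median added to the barrier at B3LYP/def2-SVP estimates the barrier at B3LYP-D3(BJ)/def2-SVP for a next step computed alike, 1.3 kcal/mol being the allowance: the sum lay that near in eight of ten or more of the steps counted. Left as they are, this step's two barriers are 0.7 kcal/mol apart; the sum comes to 7.0 kcal/mol with the median, 0.8 kcal/mol away: within the allowance; here the barrier at B3LYP/def2-SVP taken as it is lies nearer than the sum. This step is itself among the 127 steps counted.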